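I look at the two reactants, `C[CH:5]=O` and `N=[C:9]=[NH:1]`, and I begin with the forecaster's first thought. The forecaster thought of a four-centre addition of the aldehyde's bond to hydrogen across one cumulated double bond. I check that against the drawing myself. In the product `[H]/N=[CH:9]/[NH:1][C:5](C)=O`, the former H5 sits on C9 and C5 sits on N1. So C9-H5 forms, N1-C5 forms, and C5-H5 breaks. The reacting atoms are C5, H5, C9 and N1, a ring of four atoms at the transition state. Good. I commit to that and move on.

How high would the barrier be? The forecaster reasoned that a ring of this size would be an unfavourable arrangement, and that nothing would assist the transfer. It expected some help from polarity. The forecaster pictured C9 as able to accept H5 with hydride character. It thought that the lone pair on N1 could attack an acylium-like C5. The forecaster argued that the carbonyl oxygen would stabilise that character, so that the aldehyde hydrogen should be a better hydride donor than an alkyl hydrogen. It judged that this relief would be only moderate.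

What about the geometry? The forecaster expected H5 to sit roughly between C5 and C9, with C5-H5 markedly stretched. It reasoned that N1-C5 should be the less developed bond, because the acylium-like carbon would bind the lone pair only as the hydride departs. It also thought that the small ring would keep N1 close to C5. With the hydrogen partly handed over and the heavy-atom bond partly made, the forecaster concluded that the transition state should be central.

That is the forecast. Now I want the numbers.

The saddle point and the energies are the RGD1 data set's: electronic energies at B3LYP-D3/TZVP in the gas phase, each side as the set optimised it, each molecule on its own. The set assigned the saddle point to this reaction with a trained classifier and reports no path followed from it at a DFT level. Bond orders (Wiberg, IAO basis) and IAO charges are ours, at B3LYP-D3(BJ)/def2-SVP on the set's geometries.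

I take the breaking bond as my opening question. The optimised saddle point has C5-H5 measuring 1.39 Å at the transition state. On that distance, the forecast of 1.45 Å for C5-H5 was 0.06 Å too long, which counts as a hit. The partner bond to the same hydrogen comes next, and I find C9-H5 measuring 1.39 Å.

Now the heavy-atom contact. The geometry shows N1-C5 measuring 1.95 Å. The forecast of 1.85 Å for N1-C5 was 0.10 Å too short, which counts as a hit.

Lengths are one view. I want bond orders as well. The hydrogen carries a C5-H5 bond order of 0.42 and a C9-H5 bond order of 0.42. For the two forming bonds, the bond order of C9-H5 at the transition state, 0.42, and that of N1-C5, 0.38, are about the same. The cumulene bond inside the ring has an N1-C9 bond order of 1.50 at the transition state.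

How far has each bond come? I read the shares one at a time: C5-H5 has made 53% of its change in bond order, and C9-H5 has made 45% of its change in bond order. For the nitrogen-carbon bond, N1-C5 has made 34% of its change in bond order. At the transition state, N1-C5 is less advanced than C5-H5. I also note that on average the three forming and breaking bonds stand at 44% of their change in bond order at the transition state. As to where the saddle point stands between the two sides, the blind forecast that the transition state would be central holds: the transition state is central.

Energies come now. The step has a -28.2 kcal/mol reaction energy. For the way back I note a reverse barrier of 77.3 kcal/mol above the product. In the forward direction the calculation gives a barrier of 49.1 kcal/mol above the separate reactants. For this height, the blind forecast of 60.0 kcal/mol for the barrier was 10.9 kcal/mol too high.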